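The structures as drawn, `C(=C\c1ccc(O)cc1)/C(=O)c1c(O)c(c([c:5]c1OC[CH:7]=[CH2:9])OC)C(/C=C/c1ccc(O)cc1)=O>>c12[c:5](c(c(C(/C=C/c3ccc(O)cc3)=O)c(c2C(=O)/C=C/c2ccc(cc2)O)O)OC)[C@H:7](CO1)[CH2:9]`, place C5 in the central ring between two carbons that bear oxygen: one carries the methoxy group, the other the allyloxy chain. C5 carries no hydrogen and holds the unpaired electron of the reactant. Elsewhere on that ring stand the hydroxyl group and two unsaturated ketone side chains, each ending in a hydroxyphenyl ring. The chain runs from its oxygen through a methylene group to C7, which is double-bonded to the terminal C9. The step is an attack of an aryl radical on an allyl group that closes a five-membered ring. One bond forms, C7-C5, none breaks as drawn, and C9-C7 falls to a single bond, which leaves the unpaired electron on C9. How close do C7 and C5 stand at the transition state, and how far has C9-C7 stretched there? The computed saddle point has a C7-C5 separation of 2.31 Å at the transition state, beside C9-C7 at 1.35 Å at the transition state. The two flanking structures show C9-C7 at 1.32 Å at the path's reactant end and a C9-C7 distance of 1.49 Å at the path's product end. In the same product structure the new bond shows a C7-C5 distance of 1.53 Å at the end of the path. How high is the barrier to this closure, and where does the step end? The source of both energies and geometries is a neural network potential, OrbMol v2. For the energies, values are gas-phase electronic energy, counted from the minimum at the start of the path. The closure has a 4.5 kcal/mol barrier. For the step as a whole, the calculation returns a -29.9 kcal/mol reaction energy, between the path's two minima. The path was traced from a single initial conformer. The potential mimics ωB97M-V/def2-TZVPD.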